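I start with what sits where in `Cl[C:1]1=[CH:7]C[CH:5]=[CH:4]1.C/[N:9]=[CH:2]/C1CC1>>C[N:9]1[C@@H:7]2C[C@@H:5]([CH:4]=[C:1]2Cl)[C@H:2]1C1CC1`. Chlorine sits on C1, and C1 is bonded to C7. C4 joins C1 to C5. A methylene group bridges C5 and C7, closing a five-membered ring. On the other partner, a methyl group sits on N9 and a cyclopropyl group on C2. As drawn, from left to right, this step is a hetero-Diels-Alder reaction of a diene with a heterodienophile. Two bonds must form: C5-C2 and C7-N9. C2-N9 drops to a single bond. C1-C7 and C5-C4 drop to single bonds too, and C4-C1 rises to a double bond.

How high is the climb? The forecaster reasoned that an imine with nothing to activate it should be a sluggish dienophile. The ring-locked diene should react readily, and the chlorine should deactivate it mildly. The forecaster expected a climb above that of a diene with an activated alkene. As for the energy of the whole step, the forecaster reasoned that trading pi bonds for new sigma bonds should release energy. The forecaster thought the bicyclic product and a strong imine pi bond would moderate that gain. It expected an exothermic step all the same.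

Now I need a convention for the energies. The level is ωB97M-V/def2-TZVP//B3LYP-D3(BJ)/def2-SVP in the gas phase, the energies are given in electronic energy and a barrier is counted from the separated molecules, unless something else is named. The calculation puts the saddle point at a 28.5 kcal/mol barrier in electronic energy above the separated molecules at ωB97M-V/def2-TZVP//B3LYP-D3(BJ)/def2-SVP in the gas phase. The blind forecast of 28.0 kcal/mol for the barrier in electronic energy above the separated molecules at ωB97M-V/def2-TZVP//B3LYP-D3(BJ)/def2-SVP in the gas phase turned out 0.5 kcal/mol too low, which counts as a hit.

That is the bare electronic figure, and I commit to it as my starting point. The zero-point term is the next thing I put in. That leaves a 30.3 kcal/mol barrier in electronic energy with zero-point energy above the separated molecules at ωB97M-V/def2-TZVP//B3LYP-D3(BJ)/def2-SVP in the gas phase.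

The enthalpy of activation is the heat content of the transition state minus that of the reactants, vibrational and thermal energy included. For this saddle point I write down a 29.5 kcal/mol barrier in enthalpy above the separated molecules at ωB97M-V/def2-TZVP//B3LYP-D3(BJ)/def2-SVP in the gas phase.

Free energy is my next stop. In the harmonic treatment I note a 43.8 kcal/mol barrier in free energy (harmonic, 1 atm) above the separated molecules at ωB97M-V/def2-TZVP//B3LYP-D3(BJ)/def2-SVP in the gas phase. The barrier, counted from the separated molecules, rises by 15.3 kcal/mol when free energy (harmonic, 1 atm) takes the place of electronic energy at B3LYP-D3(BJ)/def2-SVP in the gas phase.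

The low modes are the next question. Here I settle on a 44.3 kcal/mol barrier in free energy (low modes after Grimme, 1 atm) above the separated molecules at ωB97M-V/def2-TZVP//B3LYP-D3(BJ)/def2-SVP in the gas phase. The standard state is the final switch, and the two treatments give a 41.9 kcal/mol barrier in free energy (harmonic, 1 M) above the separated molecules at ωB97M-V/def2-TZVP//B3LYP-D3(BJ)/def2-SVP in the gas phase and a 42.4 kcal/mol barrier in free energy (low modes after Grimme, 1 M) above the separated molecules at ωB97M-V/def2-TZVP//B3LYP-D3(BJ)/def2-SVP in the gas phase.

Now for where the step leads. The path carries a -6.4 kcal/mol reaction energy in electronic energy between the minima at the two ends of the path at B3LYP-D3(BJ)/def2-SVP in the gas phase. The endpoints show a -10.3 kcal/mol reaction energy in electronic energy between the minima at the two ends of the path at ωB97M-V/def2-TZVP//B3LYP-D3(BJ)/def2-SVP in the gas phase. The step has a -16.1 kcal/mol reaction energy in electronic energy between the separate, relaxed molecules of the two sides at ωB97M-V/def2-TZVP//B3LYP-D3(BJ)/def2-SVP in the gas phase. The blind forecast of -20.0 kcal/mol for the reaction energy in electronic energy between the separate, relaxed molecules of the two sides at ωB97M-V/def2-TZVP//B3LYP-D3(BJ)/def2-SVP in the gas phase turned out 3.9 kcal/mol too low.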